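Of the two bonds that change in `CS[C:6](=[S:1])[O:9][CH2:2]/[CH:7]=[CH:5]/c1cc(F)cc(F)c1>>CS[C:6]([S:1][C@H:5](c1cc(F)cc(F)c1)[CH:7]=[CH2:2])=[O:9]`, which moves first: the one that forms or the one that breaks?

The step drawn here, read from left to right, is a [3,3] rearrangement of an O-allylic thiono compound to the S-allylic thiolo compound, drawn as one step.

What do the drawn structures demand? On the left, C6 carries a methylsulfanyl group, a double bond to S1 and a single bond to O9. O9 holds the allylic chain at C2, C2 is joined to C7, and C7 is double-bonded to C5, which bears the difluorophenyl ring. On the right, S1 is attached to C5 and the vinyl group stands on that same carbon. So S1-C5 forms and O9-C2 breaks. Meanwhile C6-O9 rises to a double bond and S1-C6 drops to a single bond, while C2-C7 rises to a double bond and C7-C5 drops to a single bond.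

How long are the two key bonds at the saddle point? The reacting atoms form a ring of six atoms, in a boat shape, and the optimised structure has S1-C5 at 2.69 Å and O9-C2 at 2.04 Å at the transition state. For scale, the calculation has O9-C2 measuring 1.45 Å at the reactant end of the path and S1-C5 measuring 1.87 Å at the product end of the path.

How far has each bond come? Here bond orders are Wiberg bond orders in the IAO basis and charges are IAO charges, at B3LYP-D3(BJ)/def2-SVP. S1-C5 has made 27% of its change in bond order at the transition state, and O9-C2 has made 65% of its change in bond order. That settles the opening question: along the path O9-C2 changes before S1-C5.

Does charge shift on the oxygen that C2 is leaving, and on the ring-bearing carbon that S1 is reaching? The oxygen goes from O9 with a charge of -0.30 e at the reactant end of the path to O9 with a charge of -0.40 e at the transition state. The carbon goes from C5 with a charge of -0.11 e at the reactant end of the path to C5 with a charge of -0.04 e at the transition state.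

Where on the path does the saddle point stand, and is anything met on the way? The transition state is central, and the path runs in one stage.

How high is the climb? Unless something else is named, an energy here is a free energy (low modes after Grimme, 1 M) at ωB97M-V/def2-TZVP on geometries from B3LYP-D3(BJ)/def2-SVP in the gas phase and a barrier is counted from the reactant at its lowest located minimum. The calculation arrives at a barrier of 29.5 kcal/mol at ωB97M-V/def2-TZVP//B3LYP-D3(BJ)/def2-SVP in the gas phase, in free energy (low modes after Grimme, 1 M), above the reactant at its lowest located minimum.

Where does the step end? The allylic sulfur compound on the right lies at a reaction energy of -11.5 kcal/mol at ωB97M-V/def2-TZVP//B3LYP-D3(BJ)/def2-SVP in the gas phase, in free energy (low modes after Grimme, 1 M), between the reactant and the product, each at its lowest located minimum.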